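The groups on and next to the reacting atoms can be read directly from the two drawn molecules. In ketene, `[CH2:3]=[C:8]=O`, the atom C3 is a methylene end bearing two hydrogens, and its neighbour C8 is the central carbon, which holds the carbonyl oxygen of this molecule and carries no other group. In the second molecule, `CC(F)=[C:1]=[O:7]`, C1 is the central carbon and O7 is its oxygen. The carbon next to C1 bears a methyl group and a fluorine atom. C1 and O7 carry no substituent of their own, and both of these groups stand one atom away from C1. With its labels, the whole change is `O=[C:8]=[CH2:3].CC(F)=[C:1]=[O:7]>>C/C(F)=[C:1]1/[CH2:3][C:8](=O)[O:7]1`.

Four atoms take part, two from each molecule. The methylene carbon C3 attaches to the central carbon of the other molecule, and the new bond C3-C1 forms. The oxygen O7 attaches to the central carbon of ketene, and the new bond C8-O7 forms. In the same step, C3-C8 drops to a single bond and C1-O7 drops to a single bond.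

The product, `C/C(F)=[C:1]1/[CH2:3][C:8](=O)[O:7]1`, contains a four-membered ring of three carbons and one oxygen. Going round it, the atoms run C1, C3, C8, O7 and back to C1. C3 remains a methylene group, now a ring member between C1 and C8. C8 keeps its carbonyl oxygen outside the ring, and O7, once the oxygen of the second molecule, is the ring oxygen. C1 keeps its double bond to the neighbouring carbon, which lies outside the ring. The methyl group and the fluorine atom both remain on that outer carbon. The two ring atoms joined to O7 therefore each carry an exocyclic double bond, C8 to oxygen and C1 to carbon.

This reaction's class has a card, which rests on 44 reactions of our own computing; each is, as drawn, a [2+2] cycloaddition of two ketenes to a 4-alkylidene beta-lactone (the diketene type), and has a path that joins its two ends; all of them pair ketene or a monosubstituted ketene with a disubstituted ketene, come from parent structures in which the group on the end carbon of one ketene and the second group, beside methyl, on the end carbon of the other are varied, and have 8 to 10 non-hydrogen atoms in all. At ωB97M-V/def2-TZVP//B3LYP-D3(BJ)/def2-SVP in the gas phase, all energies are electronic; a barrier counts from the separated molecules. From 9.5 kcal/mol to 20.2 kcal/mol run the middle eight tenths of the card's barriers; the median of all is 15.7 kcal/mol. As an estimate for a member left out, the median of the others has a mean absolute error of 3.5 kcal/mol; for 43% of the members it lies within two kcal/mol. For this reaction the estimate, the median of the other members, is 15.9 kcal/mol. The barrier from the calculation itself is 10.3 kcal/mol. This barrier lies inside the span in which eight of ten of the card's barriers lie. The estimate missed by 5.6 kcal/mol, too high; that is larger than the card's mean error of 3.5 kcal/mol. At the saddle point, for C3-C1 the card's middle eight tenths run from 1.63 Å to 2.05 Å, the card's estimate is 1.92 Å, the calculated length 1.59 Å; for C8-O7 the card's middle eight tenths run from 2.18 Å to 2.51 Å, the card's estimate is 2.42 Å, the calculated length 2.45 Å. The saddle point is central, judged by how far the bond changes have come.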